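Step to work through: `c1(F)ccc(Cc2[nH]c(-c3nc4n(c(=O)[c:4]3[O-:8])CCOC4(C)C)nc2Cl)cc1.[CH2:5](C=C)[Br:1]>>[nH]1c(nc(Cl)c1Cc1ccc(cc1)F)-c1[c:4](c(=O)n2c(C(C)(OCC2)C)n1)[O:8][CH2:5]C=C.[Br-:1]`

The forecaster's first thought on seeing these structures: O8 should attack C5 from the back and bromide should leave.

What happens here is an SN2 attack on an alkyl halide by an aryloxide.

Reading the drawing: in the substrate O8 carries the formal negative charge and sits on ring carbon C4. The neighbours of C4 in that six-membered ring are the carbonyl carbon and the carbon that bears the imidazole ring. In the allyl bromide, C5 stands between the vinyl group and Br1. As drawn, O8-C5 forms and C5-Br1 breaks, and the products are the allyl ether and a separate bromide ion.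

The forecaster reasoned that the charge would spread into the neighbouring carbonyl (a mistake, as that group is cross-conjugated and cannot take the charge by resonance) and into the electron-poor ring. It thought this would lower the reactivity of O8. The forecaster judged O8 to be a weak nucleophile.

For the energy, the forecaster pictured ion-dipole attraction pulling the electronic energy of the transition state close to that of the separated partners. It argued that a stabilised anion would leave the transition state somewhat above them. It reasoned that joining two species would add a cost in free energy to the barrier.

For the geometry, the forecaster expected a moderately exothermic step. It pictured a fairly central transition state that might be slightly late for a weak oxygen nucleophile. It concluded that C5-Br1 should stretch at the saddle point and that O8-C5 should be partly formed there.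

Now for what the calculation holds.

OrbMol v2 (a neural network potential) gave both geometries and energies.

Barriers start from the separated molecules, as gas-phase free energy (low modes treated after Grimme, 298 K, 1 atm), except where stated.

This step carries a barrier of 16.1 kcal/mol. The path was followed from a single initial conformer.

The blind guess of 15.0 kcal/mol for the barrier lies 1.1 kcal/mol under the calculated value.

Charges and Wiberg bond orders come from GFN2-xTB.

On the two partners, the substrate has given up charge at the transition state, and the allyl bromide has taken up charge at the transition state.

The saddle point carries a bond order of 0.30 for O8-C5 at the saddle point, a bond order of 0.46 for C5-Br1 and a bond order of 1.40 for C4-O8.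

On the forming bond, the product has O8-C5 of length 1.46 Å at the path's end, and the saddle point has O8-C5 of length 2.01 Å at the saddle.

The guess of 2.00 Å for O8-C5 is 0.01 Å shorter than the calculated value.

On the breaking bond, the reactant has a C5-Br1 length of 1.98 Å at the reactant end of the path, and the saddle point has C5-Br1 of length 2.52 Å at the saddle.

The forecast of 2.35 Å for C5-Br1 is 0.17 Å shorter than the calculated value. The potential aims to copy ωB97M-V/def2-TZVPD.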